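I read this one the way I read any scheme, group by group: `C[C@H:9]([OH:3])[C@@:6]1(O)O[C@H:5]1C>>C[C@@H:9]1[C:6](O)([OH:3])O[C@H:5]1C`. The reactant has a three-membered ring built from two carbons and one oxygen. C6 sits in that ring and carries a hydroxyl group of its own, along with a side chain. The side-chain carbon C9 bears a methyl group, a hydrogen and the hydroxyl oxygen O3. C5, the other ring carbon, bears a methyl group and a hydrogen. The product has a four-membered ring built from three carbons and one oxygen. In it, C6 carries two hydroxyl groups, one of them through O3, and C9 sits between C5 and C6 with its methyl group.

Comparing the two drawings gives the bookkeeping. C5-C9 forms and C6-O3 forms. C6-C5 breaks and C9-O3 breaks. Put in plain terms, O3 moves from C9 over to C6, and C5 becomes bonded to C9 in place of C6. The ring oxygen stays on C5 and C6 in both drawings. That leaves four bonds to follow in one step.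

What follows is electronic energy at B3LYP-D3(BJ)/def2-SVP in the gas phase wherever nothing else is named, with each barrier counted from the minimum at the reactant end of the path. Bond orders are Wiberg bond orders in the IAO basis.

Take C6-C5 and C9-O3, the two bonds the reactant has, beside C5-C9 and C6-O3, the two the product adds. At 4% of the stretch of the path in which the bonds change the electronic energy at B3LYP-D3(BJ)/def2-SVP in the gas phase is 34.2 kcal/mol above the minimum at the reactant end of the path, with C5-C9 at 2.62 Å (bond order 0.01), C6-O3 at 2.27 Å (0.03), C6-C5 at 1.71 Å (0.78), C9-O3 at 1.53 Å (0.91).

Where does the transition state lie? The transition state comes at 50% of the stretch of the path in which the bonds change. How far have the four bonds changed there? The four forming and breaking bonds have made 52% of their change in bond order at the transition state, on average: by that measure (under 40% early, over 60% late) it is central; where it lies on the way, in per cent of the stretch, is another measure. How high is the climb to that point? The calculation puts it at an 86.5 kcal/mol barrier in electronic energy above the minimum at the reactant end of the path at B3LYP-D3(BJ)/def2-SVP in the gas phase. Right beside it stands a 94.0 kcal/mol barrier in electronic energy above the minimum at the reactant end of the path at ωB97M-V/def2-TZVP//B3LYP-D3(BJ)/def2-SVP in the gas phase.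

Do the four bonds change together or one after the other? Along the path C6-C5 changes before C5-C9, along the path C6-C5 changes before C6-O3, and along the path C6-O3 lags behind C9-O3. The path runs in one stage.

Now turn to the pairs C5 with C9 and C6 with O3, the atoms that the product has bonded. At 74% of the stretch of the path in which the bonds change the electronic energy at B3LYP-D3(BJ)/def2-SVP in the gas phase is 68.2 kcal/mol above the minimum at the reactant end of the path, with C5-C9 at 2.17 Å (bond order 0.71), C6-O3 at 1.77 Å (0.66), C6-C5 at 2.12 Å (0.04), C9-O3 at 2.18 Å (0.08).

At 74% of that stretch the path is not yet at its end: the energy there lies 87.7 kcal/mol above the minimum at the product end of the path. The step as a whole has a reaction energy in electronic energy between the minima at the two ends of the path at B3LYP-D3(BJ)/def2-SVP in the gas phase that comes to -19.5 kcal/mol.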